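First reaction: `C1=N[CH2:2][C@@H:5]([OH:4])CO1>>C(=N/[CH3:2])/OC[CH:5]=[O:4]`. Second reaction: `C[C:6](C)=[C:12](O)[C:3](=O)[CH2:11]C>>C[C:6](C)([C:12](O)=[C:3]=O)[CH2:11]C`. Between the opening of this hydroxy-bearing six-membered ring and the shift of an ethyl group along the enol ketone chain, how close do the two barriers lie in electronic energy, and which one stands higher in free energy?

Take the first reaction's reactant atom by atom. It is a six-membered ring of four carbons, one nitrogen and one oxygen. One ring carbon, with a single hydrogen on it, stands between the ring oxygen and the ring nitrogen and has a double bond to the nitrogen. The nitrogen's other neighbour is the methylene carbon C2. C2 is joined to C5, a ring carbon with one hydrogen and the hydroxy group, whose oxygen is O4 and whose hydrogen is H4. From C5 the ring runs on through a further methylene to the ring oxygen and closes.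

Two bonds break, one forms, and one rises to a double bond. C5-C2 breaks, and with that the ring opens. O4-H4 breaks. C2-H4 forms, and C2 is now a methyl group on the nitrogen. O4-C5 rises to a double bond, and C5 is now an aldehyde carbon with O4 as its carbonyl oxygen. What stands at the end is an open chain: a methyl group on the nitrogen, the carbon-nitrogen double bond still in place, then the oxygen, a methylene and the aldehyde group at the chain's end. C2, C5, O4 and H4 are the reacting atoms, and at the transition state they form a ring of four atoms.

The second reaction has no ring in its drawing. Its reactant is an open chain with a ketone beside an enol. C3 is the ketone carbon: it has a double bond to its oxygen, a bond to C12, and a bond to C11, the methylene of an ethyl group. C12 has a hydroxy group and a double bond to C6. C6 has two methyl groups.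

Here one bond breaks and one forms. C11-C3 breaks and C11-C6 forms, so the ethyl group has moved from C3 to C6. In the same step C12-C3 rises to a double bond and C12-C6 drops to a single bond. At the end C6 has four carbon neighbours: two methyl carbons, C11 and C12. C12 still has its hydroxy group, and C3 has double bonds to C12 and to its oxygen. That unit is a ketene, new in the product. The hydroxy hydrogen stays on its oxygen from start to end. C11, C3, C12 and C6 are the reacting atoms here, and at the transition state they too form a ring of four atoms.

Now the two drawings next to each other. In each reaction a carbon-carbon bond breaks, and in each a carbon ends with a double bond that it did not have at the start. The first reaction opens a ring; the second has none to open. The bond that forms in the first reaction joins a carbon to a hydrogen coming off an oxygen, and the one in the second joins two carbons. The first reaction ends with an aldehyde, the second with a ketene. The first reaction's heavy atoms include a nitrogen, and the second reaction has carbon and oxygen as its heavy atoms.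

Side by side, in the first reaction a hydrogen is among the atoms whose bonds form or break, in the second reaction none is; both start from one molecule and end as one; the two are paired because their electronic barriers lie within 5.0 kcal/mol, their heavy atoms within three, they share no molecule and are not of one class. In the first reaction the hydrogens sit on the ring carbons and on the hydroxy oxygen; in the second they sit on the two methyl groups, on the ethyl group and on the hydroxy oxygen.

The level is ωB97M-V/def2-TZVP on geometries from B3LYP-D3(BJ)/def2-SVP in the gas phase throughout; each barrier is counted from the minimum at the reactant end of the path. A frequency calculation at B3LYP-D3(BJ)/def2-SVP gives the zero-point and thermal terms; the temperature is 298.15 K. From electronic energy to free energy, the first reaction's barrier in kcal/mol reads 92.5 (electronic energy), 87.5 (zero-point energy added), 87.5 (enthalpy), 87.4 (free energy, harmonic, 1 atm), 87.4 (free energy, low modes after Grimme, 1 M). The barrier of the second reaction, kind by kind, in kcal/mol: 92.1 (electronic energy), 88.6 (with zero-point energy), 88.8 (enthalpy), 89.0 (free energy, harmonic, 1 atm), 88.7 (free energy, low modes after Grimme, 1 M). From 1 atm to 1 M neither free-energy barrier moves: in each reaction one species becomes one saddle point. The low modes' treatment after Grimme moves the first reaction's barrier by about +0.1 and the second's by about -0.3 kcal/mol in the last step, apart from the standard state.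

In electronic energy the two barriers lie within 1.0 kcal/mol of each other; in free energy (low modes after Grimme, 1 M) the second reaction's is the higher by 1.3 kcal/mol. Zero-point energy changes the first reaction's barrier less the second's by -1.5, the step to enthalpy by -0.2, the step to free energy by -0.3 and the last step by +0.3 kcal/mol: -1.7 kcal/mol in all, from +0.4 kcal/mol in electronic energy to -1.3 kcal/mol in free energy (low modes after Grimme, 1 M); a plus raises the first reaction's barrier against the second's. The largest of the four parts is that of zero-point energy; in 74 of every 100 pairs of this kind (a hydrogen at the changing bonds in one reaction alone; both from one molecule to one) chosen as this one is, computed alike, in which one step leads at all, the same step leads. With zero-point energy the first reaction's barrier changes by -5.0 and the second reaction's by -3.5 kcal/mol: the lower step is the first reaction's.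

Back at the six-membered ring, O4-H4 is the bond of the hydroxy group that stands on C5. Counted off the drawings, the first reaction has seven bonds to hydrogen at its start and the second twelve. The first reaction has seven modes above 2,500 cm-1 in the reactant and six at the saddle point; the second has twelve and twelve; in both the first count equals the number of bonds to hydrogen atoms; O4-H4, the one bond to hydrogen that breaks in the first reaction, stands beside one such mode that is missing at its saddle point; the second reaction has no bond to hydrogen that breaks and keeps every such mode. The first reaction's zero-point step has -5.5 from the modes above 2,500 cm-1 and +0.5 kcal/mol from all other modes together, the second's +0.1 and -3.6 kcal/mol: the part of the modes above 2,500 cm-1 is the lower in the first reaction. As in 79 of 100 pairs of this kind, the reaction with a hydrogen among the atoms whose bonds form or break has the lower zero-point step; this share is counted over all pairs of the kind, and asks only which zero-point step is the lower. The modes above 2,500 cm-1 are the stretches of the bonds to hydrogen; in the first reaction the hydrogen whose bond breaks has no such stretch at the saddle point, and that stretch's zero-point energy comes off the barrier; all other modes together close again 4.1 kcal/mol of the gap of 5.6 kcal/mol that the modes above 2,500 cm-1 put between the two zero-point steps.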